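Every bond stays in place through this step, and the start and the finish are the same drawing: `[CH3:6][c:4]1c(C)cc[cH:3][c:9]1-[c:10]1[c:8]([NH2:7])nc2c([cH:2]1)cnc(C)n2`.

Behind both energies and geometries stands a neural network potential named OrbMol v2.

Let me read the drawing first. On one side sit two fused six-membered rings, with two ring nitrogens and a methyl group in the far ring and one ring nitrogen in the near ring. On the other side sits a benzene ring carrying two methyl groups on neighbouring atoms. A single bond, C9-C10, joins the benzene ring at C9 to the near ring at C10, and that bond is the one that turns here.

The motion is the passage of two joined aromatic rings through a common plane.

Each ring offers two flanking atoms to the other ring. Of the four atoms beside the axis, C4 bears a methyl group, C3 bears a hydrogen, C8 bears an amino group and C2 bears a hydrogen. The second methyl group of the benzene ring sits on the atom beyond C4, away from the axis, and the far ring also lies away from it. The named hydrogens to follow are H6 on the C4 methyl group, H3 on C3, H7 on the amino group and H2 on C2.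

The drawing leaves several things open. Which atoms meet when the rings pass? How far out of the plane do the rings sit at rest? Does the axis bond or the angle at C10 give way on the climb? How tight do the hydrogens get? Do the two ends sit level, and what does the passage cost?

Take the shape first, point by point. Going through the plane brings C4 past C2 and C3 past C8. At the outset the twist about C9-C10 is about 70°, at the top 2°, at the finish about 70°. At the top C9-C10 comes to 1.50 Å; it is 1.49 Å at the outset and 1.49 Å at the finish. The angle C9-C10-C2 stays at 123° throughout. Each of the two meetings sets a group on one ring against a group on the other, and the named hydrogens track them. At the top, where C4 meets C2, H6···H2 is down to 1.95 Å. At the top, where C3 meets C8, H3···H7 is down to 1.84 Å.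

The potential approximates ωB97M-V in def2-TZVPD.

Now for the energies of the same three points.

Counting starts at the first minimum, in gas-phase electronic energy.

The end minus the start comes to 0.0 kcal/mol, and the two count as level. The passage from the outset to the top takes a climb of 20.1 kcal/mol to the saddle point.

The barrier rests on a single initial conformer.

As a marker of which passage this is, the dihedral angle C4-C9-C10-C8 is 178° at the top.

The passage with C4 facing C8 was not computed.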